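The bonds to be made in `CC(=O)[CH:2]=[N+:7]=[N-:8].CC(C)OC[C:1]#[CH:9]>>CC(=O)[C@H:2]1[N:7]=[N:8][C:1](COC(C)C)=[CH:9]1` are C2-C9 and N8-C1. No bond is drawn as broken outright. C2-N7 drops to a single bond, and C9-C1 drops to a double bond. C2 carries the acetyl group, C1 carries the isopropoxymethyl group, and the product ring holds C2, N7, N8, C1 and C9.

The step drawn here, read from left to right, is a 1,3-dipolar cycloaddition of a diazo compound to an alkyne.

How high is the barrier to this step, and which of several correct numbers is meant when one saddle point is quoted? What follows is electronic energy at ωB97M-V/def2-TZVP on geometries from B3LYP-D3(BJ)/def2-SVP in the gas phase, with each barrier counted from the separated molecules, wherever nothing else is named. In the calculation, the saddle point presents a barrier of 16.5 kcal/mol in electronic energy above the separated molecules at ωB97M-V/def2-TZVP//B3LYP-D3(BJ)/def2-SVP in the gas phase.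

The kind of energy is the first thing to vary. With zero-point energy included, the saddle point stands at a barrier of 17.4 kcal/mol in electronic energy with zero-point energy above the separated molecules at ωB97M-V/def2-TZVP//B3LYP-D3(BJ)/def2-SVP in the gas phase. Enthalpy is the next kind, with a barrier of 17.0 kcal/mol in enthalpy above the separated molecules at ωB97M-V/def2-TZVP//B3LYP-D3(BJ)/def2-SVP in the gas phase.

The free energy of activation is the difference in Gibbs free energy between the transition state and the separated reactants, each taken in a stated standard state. The calculation arrives at a barrier of 29.6 kcal/mol in free energy (harmonic, 1 atm) above the separated molecules at ωB97M-V/def2-TZVP//B3LYP-D3(BJ)/def2-SVP in the gas phase. A different treatment of the low modes brings a barrier of 30.8 kcal/mol in free energy (low modes after Grimme, 1 atm) above the separated molecules at ωB97M-V/def2-TZVP//B3LYP-D3(BJ)/def2-SVP in the gas phase. A change of standard state gives a barrier of 27.7 kcal/mol in free energy (harmonic, 1 M) above the separated molecules at ωB97M-V/def2-TZVP//B3LYP-D3(BJ)/def2-SVP in the gas phase. Both changes applied at once give a barrier of 28.9 kcal/mol in free energy (low modes after Grimme, 1 M) above the separated molecules at ωB97M-V/def2-TZVP//B3LYP-D3(BJ)/def2-SVP in the gas phase.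

What happens when the structures stay fixed and only the method of the energy changes? Keeping the structures of the saddle point and of the minima on both sides as B3LYP-D3(BJ)/def2-SVP gave them, the barrier in electronic energy above the separated molecules in the gas phase is 13.0 kcal/mol at B3LYP-D3(BJ)/def2-SVP, 16.4 kcal/mol at M06-2X/6-311+G(d,p), 14.8 kcal/mol at M06-2X/6-31G(d), 12.0 kcal/mol at PBE0-D3(BJ)/def2-SVP and 16.5 kcal/mol at ωB97M-V/def2-TZVP.

Two continuum descriptions of each of two solvents complete the survey. With the first solvent, the barrier, counted from the separated molecules, rises by 2.7 kcal/mol on the way from the gas phase into a conductor-like polarizable continuum model of acetonitrile, at B3LYP-D3(BJ)/def2-SVP, in electronic energy, and the barrier, counted from the separated molecules, rises by 1.8 kcal/mol on the way from the gas phase into the SMD (solvation model based on density) continuum model of acetonitrile, at B3LYP-D3(BJ)/def2-SVP, in electronic energy. With the second, the barrier, counted from the separated molecules, rises by 1.5 kcal/mol on the way from the gas phase into a conductor-like polarizable continuum model of toluene, at B3LYP-D3(BJ)/def2-SVP, in electronic energy, and the barrier, counted from the separated molecules, moves by 0.8 kcal/mol on the way from the gas phase into the SMD (solvation model based on density) continuum model of toluene, at B3LYP-D3(BJ)/def2-SVP, in electronic energy: the two values count as about the same.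

The path closes with a reaction energy that comes to -42.7 kcal/mol in electronic energy between the minima at the two ends of the path at B3LYP-D3(BJ)/def2-SVP in the gas phase. The same two minima have a reaction energy that comes to -46.4 kcal/mol in electronic energy between the minima at the two ends of the path at ωB97M-V/def2-TZVP//B3LYP-D3(BJ)/def2-SVP in the gas phase.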